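`N/[C:1]([OH:3])=[C:9](\N)[CH:8]=O`

The bonds to be made and broken run between C1, O3, C8 and C9 in `N/[C:1]([OH:3])=[C:9](\N)[CH:8]=O>>N[C:1]#[C:9]N.O=[CH:8][OH:3]`. The class of this step gathers steps that start from one molecule, drawn from a public data set and recomputed alike, in each of which, as here, a carbon-oxygen bond forms, a carbon-carbon bond breaks, a carbon-oxygen bond breaks and a carbon-carbon double bond becomes a triple bond. In the steps of one class the same bonds change and the same ones share an atom; the members have at most 10 non-hydrogen atoms.

The reactant is one open-chain molecule of seven non-hydrogen atoms, built on the C1-C9 double bond. C1 carries an amino group and the hydroxyl oxygen O3. C9 carries another amino group and a formyl group, whose carbon is C8, with its own hydrogen and its doubly bound oxygen. As drawn, the two amino groups stand on the same side of the C1-C9 double bond, and O3 and C8 share the other side. C8-O3 forms, joining the hydroxyl oxygen to the formyl carbon. C1-O3 breaks, which takes that oxygen off C1, and C9-C8 breaks, which takes the formyl carbon off C9. C1-C9 rises to a triple bond. The one molecule has become two: diaminoacetylene, with an amino group on each end of the new triple bond, and formic acid, in which C8 now bears O3 as its hydroxyl oxygen. At the saddle point the reacting atoms C1, O3, C8 and C9 form a ring of four atoms.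

Both barriers are electronic energies in the gas phase, counted from the minimum at the reactant end of the path, on geometries from B3LYP-D3(BJ)/def2-SVP. From B3LYP/def2-SVP to B3LYP-D3(BJ)/def2-SVP this step's barrier goes from 72.1 kcal/mol to 72.5 kcal/mol: by +0.4 kcal/mol. Over 87 steps of the class, computed alike, that change has a median of +0.1 kcal/mol; its middle eight tenths run from -0.6 kcal/mol to +0.7 kcal/mol: this step lies inside that span. A small median move, +0.1 kcal/mol: the allowance is what to mind; for a next step computed alike expect the barrier at B3LYP-D3(BJ)/def2-SVP within 0.7 kcal/mol of its barrier at B3LYP/def2-SVP plus the class's median: the sum lay that near in eight of ten or more of the steps counted. Taken as it is, this step's barrier at B3LYP/def2-SVP misses the one at B3LYP-D3(BJ)/def2-SVP by 0.4 kcal/mol; the sum with the median, 72.2 kcal/mol, is 0.3 kcal/mol off, within the allowance. This step is itself among the 87 steps counted.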